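`C[C:5](=[O:8])[CH:7]=[C:2]=[O:3].CS[C:1]#[CH:6]`

A methyl group sits on C5, which also carries O8 by a double bond, and a methylsulfanyl group sits on C1, one end of the alkyne; the other end, C6, bears a hydrogen: `C[C:5](=[O:8])[CH:7]=[C:2]=[O:3].CS[C:1]#[CH:6]>>CS[c:1]1[o:8][c:5](C)[cH:7][c:2](=[O:3])[cH:6]1`. The step drawn here, read from left to right, is a [4+2] cycloaddition of an alpha-oxoketene with an alkyne to a 4H-pyran-4-one.

On the left stands `C[C:5](=[O:8])[CH:7]=[C:2]=[O:3]`. Its backbone runs from the methyl carbon through C5 and C7 to C2. C5 is a ketone carbon. C7 bears one hydrogen and lies between C5 and C2, with a single bond to C5 and a double bond to C2. C2 is the ketene carbon, doubly bonded to both C7 and O3, and it bears no hydrogen. The atoms O8, C5, C7 and C2 make an open chain of four, with O8 at one end and C2 at the other. Its partner, `[CH:6]#[C:1]SC`, is a terminal alkyne with a triple bond between C1 and C6; a sulfur atom joins C1 to a methyl group.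

The two ends of the chain of four meet the two ends of the alkyne. O8-C1 forms and C2-C6 forms: two bonds form, and none breaks. Within the chain, O8-C5 drops to a single bond, C5-C7 rises to a double bond and C7-C2 drops to a single bond. C1-C6 drops to a double bond.

The product, `CS[c:1]1[cH:6][c:2](=[O:3])[cH:7][c:5](C)[o:8]1`, holds a new six-membered ring of C1, O8, C5, C7, C2 and C6, with O8 as its ring oxygen. C1 now bears O8 and the sulfur group; C2 bears C6, C7 and the carbonyl oxygen O3; C6 keeps its hydrogen.

On geometries from B3LYP-D3(BJ)/def2-SVP throughout: electronic energies in the gas phase, with barriers from the separated molecules. From M06-2X/def2-TZVP to ωB97M-V/def2-TZVP this step's barrier goes from 13.5 kcal/mol to 13.7 kcal/mol: by +0.2 kcal/mol. Of its class 127 steps are computed alike: for them that move has a median of -1.0 kcal/mol, and eight of ten lie between -1.6 kcal/mol and -0.3 kcal/mol: this step lies over the upper end of that span. For a next step of this class computed alike: add the class's median to the barrier at M06-2X/def2-TZVP and allow for 0.7 kcal/mol: in eight of ten or more of these steps the sum lay that near the barrier at ωB97M-V/def2-TZVP. For this step the sum is 12.5 kcal/mol and the barrier at ωB97M-V/def2-TZVP 13.7 kcal/mol: 1.2 kcal/mol apart, outside the allowance; without the median added the miss is 0.2 kcal/mol; this step is itself among the 127 steps counted.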